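`C=C[C:6]([CH:8]=[CH2:2])=[O:9].C1C[CH:1]=[CH:5]1`

The bonds to make are C2-C5 and O9-C1, and the reaction as drawn is `C=C[C:6]([CH:8]=[CH2:2])=[O:9].C1C[CH:1]=[CH:5]1>>C=C[C:6]1=[CH:8][CH2:2][C@H:5]2CC[C@H:1]2[O:9]1`. The step drawn here, read from left to right, is a hetero-Diels-Alder reaction of a heterodiene with an alkene.

The first molecule is divinyl ketone. Its carbonyl carbon C6 holds O9 by a double bond and carries two vinyl groups. One vinyl group is labelled: C8 bears one hydrogen and is double-bonded to C2, a terminal carbon with two hydrogens. The other vinyl group carries no labels and stays on C6 from start to finish. The four atoms O9, C6, C8 and C2 make up the heterodiene, with O9 and C2 as its two ends. The second molecule is cyclobutene. C1 and C5 are its double-bonded carbons, each with one hydrogen, and its two ring methylene groups are unlabelled and stay as drawn.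

C2 joins C5 and O9 joins C1, and these are the two new bonds. No bond breaks outright. C2-C8 drops to a single bond. C6-O9 drops to a single bond. C5-C1 drops to a single bond. C8-C6 rises to a double bond. The transition state is endo, and its reacting atoms form a ring of six atoms.

What is new in the product is a ring that contains oxygen and shares the C5-C1 bond with the four-membered ring. C1 now bears O9 and C5 now bears C2, and both are stereocentres. C6 keeps its vinyl group and is now part of an enol ether.

Barriers from the separated molecules, in electronic energy, in the gas phase, on geometries optimised at B3LYP-D3(BJ)/def2-SVP. 12.0 kcal/mol at B3LYP-D3(BJ)/def2-SVP, 18.2 kcal/mol at ωB97M-V/def2-TZVP: this step's barrier moves by +6.2 kcal/mol between the two. Its class, 153 steps computed alike, has a median of +7.1 kcal/mol for that change, with eight of ten from +6.2 kcal/mol to +8.0 kcal/mol: this step lies at the lower edge of that span. The barrier at B3LYP-D3(BJ)/def2-SVP with the class's median added came within 0.9 kcal/mol of the barrier at ωB97M-V/def2-TZVP in eight of ten or more of these steps: allow for as much on a next step of the class. For this step too the sum came within the allowance: 19.1 kcal/mol, 0.9 kcal/mol from its barrier at ωB97M-V/def2-TZVP.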